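Methyl groups sit on reacting carbons in both molecules of `C[C:5]#[N+:6][CH2-:9].CCO[C:7](C)=[CH2:1]>>CCO[C@@:7]1(C)[CH2:9][N:6]=[C:5](C)[CH2:1]1`. The step drawn here, read from left to right, is a 1,3-dipolar cycloaddition of a nitrile ylide to an alkene. The nitrile ylide is a chain of three atoms: C5 carries a methyl group and is triply bound to N6, which bears the formal positive charge, and N6 is singly bound to C9, a methylene carbon with the formal negative charge. The alkene has a double bond between C1 and C7. C1 is a methylene end. C7 carries a methyl group and an ethoxy group, whose oxygen is bound directly to it. Two bonds form: C5-C1 joins the methyl-bearing end of the ylide to the methylene end of the alkene, and C9-C7 joins the methylene end of the ylide to the alkene carbon with the two groups. C1-C7 drops to a single bond. The product has a new five-membered ring of C1, C5, N6, C9 and C7, and it carries no formal charges. C7 now bears two ring carbons beside its methyl and ethoxy groups, and N6 is doubly bound to C5. Both barriers count from the separated molecules, at B3LYP-D3(BJ)/def2-SVP in the gas phase, with geometries and harmonic frequencies of that level; in this class two molecules meet at the saddle point. Vibrations keep half a quantum each even at absolute zero: the zero-point energy; its change on the way to the saddle point goes into the barrier. This step's barrier: 11.4 kcal/mol in electronic energy, 12.4 kcal/mol with zero-point energy; the correction is +1.0 kcal/mol. Among 250 steps of this class the correction runs from +0.9 kcal/mol to +1.6 kcal/mol in four cases of five, with +1.2 kcal/mol as its median; the step told here lies inside that range. The electronic barrier of a further step, raised by 1.2 kcal/mol, estimates the barrier with zero-point energy; the margin, 0.4 kcal/mol, was enough for at least four in five counted steps. For this step the sum is 12.6 kcal/mol, the computed barrier 12.4 kcal/mol: a gap of 0.2 kcal/mol, inside the margin.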